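What can be read from the drawings before any energy is known? The diene `Cl[C:1]1=[CH:2][CH:3]=[CH:4]C1` is a five-membered ring that bears a chlorine on C1, and it stays untouched across the pair. Its partner is an aldehyde, `C[CH:6]=[O:7]` in the methyl member and `[O:7]=[CH:6]C(F)(F)F` in the trifluoromethyl member. The varied group sits on C6, the carbonyl carbon, an atom that itself takes on a new bond. Two bonds form, C4-C6 and C1-O7, and the reacting atoms make a ring of six atoms at the transition state, endo in both members.

What would one expect from that alone? The forecaster reasoned that the diene stays the same and that the acceptor quality of the carbonyl group should decide the matter. It reasoned that three fluorines on the carbon next to C6 would pull electron density away and make the carbonyl group a better acceptor for the diene. The methyl group was thought to act as a mild donor with the opposite effect. The forecaster therefore expected the trifluoromethyl member to have the lower barrier, by a clear gap.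

Before any energy is quoted its convention has to be fixed: the level is ωB97M-V/def2-TZVP//B3LYP-D3(BJ)/def2-SVP in the gas phase and the energies are given in electronic energy, unless something else is named; a barrier is counted from the separated molecules. On the order of the two barriers, the blind forecast that the trifluoromethyl member would have the lower barrier holds: the barrier in electronic energy above the separated molecules at ωB97M-V/def2-TZVP//B3LYP-D3(BJ)/def2-SVP in the gas phase for the methyl member, 21.0 kcal/mol, is higher than that for the trifluoromethyl member, 10.3 kcal/mol. How wide is the separation? In the calculation, the barrier in electronic energy above the separated molecules at ωB97M-V/def2-TZVP//B3LYP-D3(BJ)/def2-SVP in the gas phase of the trifluoromethyl member lies 10.7 kcal/mol below that of the methyl member. The blind forecast of 6.0 kcal/mol for the gap by which the trifluoromethyl member would lie below the other, both barriers taken in electronic energy above the separated molecules at ωB97M-V/def2-TZVP//B3LYP-D3(BJ)/def2-SVP in the gas phase, came out 4.7 kcal/mol too small.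

What has to be known next is how each transition state looks, and that needs a definition: by bond order is meant the Wiberg bond order in the IAO basis, at B3LYP-D3(BJ)/def2-SVP. The changed group stands on C6. The bond to ask about at that atom is C4-C6, and then its companion C1-O7. Within each member, at the transition state of the methyl member, C4-C6 is further along than C1-O7, and at the transition state of the trifluoromethyl member, C1-O7 is less advanced than C4-C6. Set side by side, the two members are about the same in the mean share of their change in bond order that the two forming bonds have made and the share of its change in bond order that C4-C6 has made, all at the transition state. What of the carbon-oxygen bond? The bond orders say that the share of its change in bond order that C1-O7 has made at the transition state of the trifluoromethyl member, 26%, is smaller than that at the transition state of the methyl member, 34%. How evenly do the bonds change? By the computed measure, the synchronicity at the transition state of the trifluoromethyl member, 0.66, is smaller than that at the transition state of the methyl member, 0.76. Where along the path does the saddle point lie? The analysis finds that the transition state is central in both members.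

Where does the step end? For the products, the reaction energy in electronic energy between the separate, relaxed molecules of the two sides at ωB97M-V/def2-TZVP//B3LYP-D3(BJ)/def2-SVP in the gas phase for the trifluoromethyl member, -20.1 kcal/mol, is lower than that for the methyl member, -12.3 kcal/mol. A last question is what the geometry's own level says of the two barriers: the barrier in electronic energy above the separated molecules at B3LYP-D3(BJ)/def2-SVP in the gas phase for the methyl member, 17.7 kcal/mol, is higher than that for the trifluoromethyl member, 6.1 kcal/mol.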